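The bonds to be made and broken are named by the atom labels of the reaction as drawn: `CO[c:8]1[cH:2][cH:7]o[cH:3]1.CO/[CH:1]=[CH:5]/C#N>>CO[C:8]1=[CH:2][C@H:7]2O[C@@H:3]1[C@H:1](OC)[C@H:5]2C#N`. As drawn, from left to right, this step is a Diels-Alder reaction. The two bonds to be made are C7-C5 and C3-C1, each joining two carbon atoms, and no bond is lost outright; four further bonds change their order. The diene `CO[c:8]1[cH:2][cH:7]o[cH:3]1` is a furan, a five-membered ring of C8, C2, C7, the ring oxygen and C3. Written with localised double bonds, it has C7-C2 and C8-C3 as its double bonds and C2-C8 as the single bond between them. The diene unit therefore runs C7, C2, C8, C3. Its two ends, C7 and C3, each carry one hydrogen and are both bonded to the ring oxygen; C2 carries a hydrogen and C8 a methoxy group. The partner `CO/[CH:1]=[CH:5]/C#N` is an open-chain alkene with the double bond C5-C1. C1 bears a methoxy group and a hydrogen, C5 a cyano group and a hydrogen, and the two groups are drawn trans across the double bond. C7 bonds to the cyano-bearing C5, and C3 to the methoxy-bearing C1. C2-C8 rises to a double bond, while C7-C2, C8-C3 and C5-C1 each drop to a single bond. At the saddle point the reacting atoms form a ring of six atoms, and the transition state is endo. New in the product `CO[C:8]1=[CH:2][C@H:7]2O[C@@H:3]1[C@H:1](OC)[C@H:5]2C#N` is a six-membered carbon ring, C7, C2, C8, C3, C1, C5, bridged across C7 and C3 by the former ring oxygen, with the methoxy group of C8 now on the double bond to C2. Counted from the separated molecules: electronic energies, gas phase, geometries from B3LYP-D3(BJ)/def2-SVP throughout. This step's barrier is 27.8 kcal/mol at B3LYP/def2-SVP and 17.7 kcal/mol at B3LYP-D3(BJ)/def2-SVP: it moves by -10.1 kcal/mol. Of its class 3,831 steps are computed alike: for them that move has a median of -10.5 kcal/mol, and eight of ten lie between -12.3 kcal/mol and -9.0 kcal/mol: this step lies inside that span. For a next step of this class computed alike: add the class's median to the barrier at B3LYP/def2-SVP and allow for 1.8 kcal/mol: so near the sum came to the barrier at B3LYP-D3(BJ)/def2-SVP in eight of ten or more of these steps. For this step too the sum came within the allowance: 17.3 kcal/mol, 0.4 kcal/mol from its barrier at B3LYP-D3(BJ)/def2-SVP.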